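In `C[Se:8]c1ccoc1.CC(C)[C:7](=[O:2])[O:5][OH:4]>>C[Se@@:8](c1ccoc1)=[O:4].CC(C)[C:7]([OH:2])=[O:5]`, the bonds to be made are Se8-O4 and H4-O2, and the bonds to be broken are O4-H4 and O4-O5. As drawn, from left to right, this step is an oxidation of a selenide to the selenoxide by a peracid. The selenium atom of `C[Se]c1ccoc1` carries a methyl group and a five-membered ring with one oxygen atom in it. In `CC(C)[C:7](=[O:2])[O:5][OH:4]`, an isopropyl group stands on C7, which holds O2 as its carbonyl oxygen and O5 as the link to the peroxide chain. O4 is the end of that chain and carries H4. Read from left to right, O4 leaves O5 and ends on selenium as the oxygen of `C[Se@:8](=[O:4])c1ccoc1`, while H4 leaves O4 and ends on O2. In `CC(C)[C:7](=[O:5])[OH:2]`, O2 carries the former H4 and O5 is the carbonyl oxygen, so O5-C7 rises to a double bond and C7-O2 drops to a single bond. All of this is drawn as one step, with one saddle point between its two ends. How high does that saddle point stand? And is there one number for its height, or several?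

From here on, what follows is electronic energy at ωB97M-V/def2-TZVP on geometries from B3LYP-D3(BJ)/def2-SVP in the gas phase, with each barrier counted from the complex of the two partners, wherever nothing else is named. The calculation finds a barrier that comes to 20.3 kcal/mol above the complex of the two partners, in electronic energy at ωB97M-V/def2-TZVP//B3LYP-D3(BJ)/def2-SVP in the gas phase. That figure belongs to motionless nuclei at the stationary points of the path. The vibrational terms now enter, one kind of energy at a time. Zero-point energy brings the step to a barrier that comes to 19.3 kcal/mol above the complex of the two partners, in electronic energy with zero-point energy at ωB97M-V/def2-TZVP//B3LYP-D3(BJ)/def2-SVP in the gas phase. Enthalpy is the next kind, and here the step has a barrier that comes to 18.9 kcal/mol above the complex of the two partners, in enthalpy at ωB97M-V/def2-TZVP//B3LYP-D3(BJ)/def2-SVP in the gas phase.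

The next quantity is the one that enters the rate of a step: the reversible work of carrying the starting state over to the saddle point at constant temperature and pressure. With harmonic vibrations, the saddle point stands at a barrier that comes to 19.1 kcal/mol above the complex of the two partners, in free energy (harmonic, 1 atm) at ωB97M-V/def2-TZVP//B3LYP-D3(BJ)/def2-SVP in the gas phase. A separate treatment of the low modes gives a barrier that comes to 19.4 kcal/mol above the complex of the two partners, in free energy (low modes after Grimme, 1 atm) at ωB97M-V/def2-TZVP//B3LYP-D3(BJ)/def2-SVP in the gas phase. The remaining setting is the standard state, and each of these two free energies can be referred to a molar one. The harmonic form then stands at a barrier that comes to 19.1 kcal/mol above the complex of the two partners, in free energy (harmonic, 1 M) at ωB97M-V/def2-TZVP//B3LYP-D3(BJ)/def2-SVP in the gas phase. The low-mode form stands at a barrier that comes to 19.4 kcal/mol above the complex of the two partners, in free energy (low modes after Grimme, 1 M) at ωB97M-V/def2-TZVP//B3LYP-D3(BJ)/def2-SVP in the gas phase.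

What remains is where the step leads. The step shows a -31.9 kcal/mol reaction energy between the minima at the two ends of the path, in electronic energy at B3LYP-D3(BJ)/def2-SVP in the gas phase. The path shows a -35.0 kcal/mol reaction energy between the minima at the two ends of the path, in electronic energy at ωB97M-V/def2-TZVP//B3LYP-D3(BJ)/def2-SVP in the gas phase.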